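`[Pd+:5](<-[P:2](C(C)(C)C)(C(C)(C)C)C(C)(C)C)(<-[OH:4][B-:1](O)([c:3]1ccc(cc1)F)O)[c:6]1ncccc1C(=O)/N=c1/nc2nc(OC)cc(n2s1)OC`

A fluorophenyl ring is bound to boron B1 through C3, and a pyridyl ring with a carbonyl side chain is bound to palladium Pd5 through C6. The step is drawn here: `[Pd+:5](<-[P:2](C(C)(C)C)(C(C)(C)C)C(C)(C)C)(<-[OH:4][B-:1](O)([c:3]1ccc(cc1)F)O)[c:6]1ncccc1C(=O)/N=c1/nc2nc(OC)cc(n2s1)OC>>[Pd:5](<-[OH:4][B:1](O)O)(<-[P:2](C(C)(C)C)(C(C)(C)C)C(C)(C)C)([c:6]1c(cccn1)C(=O)/N=c1/nc2nc(OC)cc(n2s1)OC)[c:3]1ccc(F)cc1`. The step is a transmetalation from boron to palladium. The phosphine is tri-tert-butylphosphine, bound through P2. Energies and structures were obtained with a neural network potential, OrbMol v2. The fourth group on B1 is the hydroxyl oxygen O4, which also sits on Pd5, and two further hydroxyl groups complete the borate. The drawing leaves it out, but C3 bridges B1 and Pd5 from the start.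

The forecaster read Pd5 as a cationic centre with an open site, holding the phosphine, the pyridyl carbon C6 and the borate oxygen O4. The negatively charged, tetracoordinate borate made the bond from C3 to B1 look long and nucleophilic, and the forecaster pictured the ipso carbon leaning into the vacant site opposite P2. The ring through Pd5, O4, B1 and C3 seemed strained but preorganised, which suggested little reorganisation and a modest barrier, set mainly by that ring and by placing an aryl group opposite the phosphine. The tert-butyl groups were expected to crowd the incoming ring a little. At the transition state the forecaster saw C3 already almost bonded to Pd5, with the bond to boron stretched as boron relaxed toward a neutral acid. Charge neutralisation and the new bond from palladium to carbon seemed to outweigh the weakened donor O4, and the step was judged clearly downhill.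

Gas-phase electronic energy is meant, counted from the starting minimum. The calculation gives a 9.9 kcal/mol barrier. The barrier belongs to one starting conformer. For the barrier the forecast came to 9.0 kcal/mol, 0.9 kcal/mol too low. The second minimum sits 2.8 kcal/mol below the first, which leaves a return barrier of 12.7 kcal/mol. The guess for the end minus the start, -16.0 kcal/mol, proved 13.2 kcal/mol too low. The potential approximates ωB97M-V/def2-TZVPD. The bond Pd5-C3 is completed, and C3-B1 is lost. Pd5-C3 stands at 2.15 Å at the top of the barrier, against 2.35 Å in the starting form and 2.04 Å in the final form. On the forming bond at the saddle point the forecaster gave 2.25 Å, which is 0.10 Å too long. C3-B1 goes from 1.65 Å in the starting form to 2.01 Å at the top of the barrier. On the breaking bond at the saddle point the forecaster gave 1.88 Å, which is 0.13 Å too short. The sum of the three oxygen-boron-oxygen angles at B1 moves from 329° through 342° at the top of the barrier to 360°. At the top of the barrier B1-O4 is 1.46 Å; it is 1.54 Å in the starting form and 1.40 Å in the final form. Pd5-O4 runs from 2.15 Å in the starting form to 2.19 Å at the top of the barrier. Pd5-C6 is 1.96 Å in the starting form, 1.97 Å at the top of the barrier and 1.97 Å in the final form. At the top of the barrier the four atoms on Pd5 pair off, C3 across from P2 and O4 across from C6. The angle P2-Pd5-C3 goes from 176° at the top of the barrier to 179° in the final form. No further arrangement of the groups round palladium was computed.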